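What can be read off the drawing before any number is asked for? The reactant `[H]/N=[C:9](\C)[CH:6](C)[CH2:3][NH2:2]` carries an imine carbon, C9, which bears a methyl group and the imine nitrogen. C9 is bonded to C6, a carbon with a methyl group of its own. C6 is bonded to the methylene carbon C3, and C3 holds the primary amino group, whose nitrogen is N2. The products are propene, `C[CH:6]=[CH2:3]`, and `[H]/N=[C:9](\C)[NH2:2]`, in which N2 sits on C9.

Which bonds have to change between these pictures? C9-N2 forms. C9-C6 breaks, and N2-C3 breaks. C6-C3 rises to a double bond. The four reacting atoms C9, C6, C3 and N2 make a ring of four at the saddle point, and no hydrogen changes its place.

What would somebody say who had only the structures? The forecaster reasoned that a ring of four with no hydrogen to shuttle should make for a high barrier. It reasoned that the lone pair of N2 could begin to bond to C9 because the forecaster thought the imine carbon electrophilic. The forecaster expected the simple amine bond N2-C3 to loosen most readily once N2 was partly attached. The growing double bond between C3 and C6 would then push C9-C6 apart, in the forecaster's view. The forecaster therefore expected N2-C3 to be further along than C9-C6 at the transition state, and it expected C9-C6 to be the longer of the two in distance.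

What has to be known now is the geometry of the ring. The calculation gives 1.52 Å for C9-N2 and 2.12 Å for C9-C6 and 1.79 Å for N2-C3 at the transition state. On the carbon-carbon bond that breaks: the forecast of 2.15 Å for C9-C6 came out 0.03 Å too long, which counts as a hit. On the carbon-nitrogen bond that breaks: the forecast of 2.05 Å for N2-C3 came out 0.26 Å too long.

A distance alone does not say how far a bond has changed, and that calls for bond orders. A word on what they are: the bond orders are of Wiberg's kind, in the IAO basis and the charges are IAO charges, at B3LYP-D3(BJ)/def2-SVP on the data set's geometries. For the new bond the calculation finds that C9-N2 has made 75% of its change in bond order at the transition state. For the two breaking bonds it finds that C9-C6 has made 62% of its change in bond order, and that N2-C3 has made 42% of its change in bond order. On the two bonds of N2: at the transition state, N2-C3 is less advanced than C9-N2. On the two breaking bonds: the blind forecast that N2-C3 would be further along than C9-C6 at the transition state has the numbers leaning against it: they put C9-C6 ahead, though not by enough on every measure for a firm call. What the calculation does give for that pair is that the bond order of N2-C3 at the transition state, 0.59, is larger than that of C9-C6, 0.37. How much double bond is there between the two propene carbons? The calculation gives a C6-C3 bond order of 1.24 at the transition state. Which side does the saddle point look like? By the calculation, the three forming and breaking bonds have made 60% of their change in bond order on average, and the transition state is central.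

Only now the height, and a sceptic asks whose numbers these are and how they are counted. The RGD1 data set reports no path followed from this saddle point at a DFT level; it assigned the saddle point to this reaction with a trained classifier; the energies, at B3LYP-D3/TZVP, are the set's own, and the bond orders and charges are ours, at B3LYP-D3(BJ)/def2-SVP on the set's geometries. For what comes next, energies are given in electronic energy at B3LYP-D3/TZVP in the gas phase, unless something else is named, and a barrier is counted from the reactant as the data set optimised it on its own. The calculation gives a barrier of 72.0 kcal/mol in electronic energy at B3LYP-D3/TZVP in the gas phase (above the reactant as the data set optimised it on its own). On this height: the blind forecast of 52.0 kcal/mol for the barrier in electronic energy at B3LYP-D3/TZVP in the gas phase (above the reactant as the data set optimised it on its own) came out 20.0 kcal/mol too low.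

How do the two sides compare? The calculation gives a reaction energy in electronic energy at B3LYP-D3/TZVP in the gas phase (between the molecules of the two sides, each as the data set optimised it on its own) that comes to 8.4 kcal/mol. And what of the back reaction, in which propene and the second product meet? For that direction the calculation gives a reverse barrier of 63.6 kcal/mol in electronic energy at B3LYP-D3/TZVP in the gas phase (above the separate products, each as the data set optimised it on its own).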